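Let's put the step on the board: `CC(=O)[C:3]#[N+:8][S-:9].C1C[C:4](=[O:5])CCO1>>CC(=O)[C:3]1=[N:8][S:9][O:5][C:4]12CCOCC2`. On the left, C3 carries an acetyl group and is triple-bonded to N8; S9 stands at the end of that chain, with the formal plus on N8 and the formal minus on S9. The other partner is a six-membered ring with one ring oxygen. Across from that oxygen sits the carbonyl group, C4 with its O5. On the right, the acetyl group is still on C3. Two bonds form, C3-C4 and S9-O5, so a five-membered ring closes through C3, N8, S9, O5 and C4. C3-N8 drops to a double bond, C4-O5 drops to a single bond, and C4 now belongs to both rings.

The step drawn here, read from left to right, is a 1,3-dipolar cycloaddition of a nitrile sulfide to a carbonyl group. This way round is computed here as a rival to the other one; whether partners of these two kinds take it in an experiment is not said here.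

How high is the saddle point between these two ends? And how many honest answers does that question have? We need a convention before we write anything down: barriers are counted from the separated molecules; unless something else is named they are given in electronic energy, in the gas phase, at ωB97M-V/def2-TZVP//B3LYP-D3(BJ)/def2-SVP. We begin with the bare saddle point, where the calculation has a barrier in electronic energy above the separated molecules at ωB97M-V/def2-TZVP//B3LYP-D3(BJ)/def2-SVP in the gas phase that comes to 18.7 kcal/mol. Now we bring the vibrations in, and the board gets a barrier in electronic energy with zero-point energy above the separated molecules at ωB97M-V/def2-TZVP//B3LYP-D3(BJ)/def2-SVP in the gas phase that comes to 19.7 kcal/mol. Next in line stands a barrier in enthalpy above the separated molecules at ωB97M-V/def2-TZVP//B3LYP-D3(BJ)/def2-SVP in the gas phase that comes to 19.1 kcal/mol. The free energy then gives a barrier in free energy (harmonic, 1 atm) above the separated molecules at ωB97M-V/def2-TZVP//B3LYP-D3(BJ)/def2-SVP in the gas phase that comes to 33.6 kcal/mol.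

What about the soft vibrations? The treatment of low modes after Grimme places each vibration's entropy between that of a harmonic oscillator and that of a free rotor, closer to the rotor the softer the vibration, while zero-point energy and enthalpy stay harmonic. With it we write a barrier in free energy (low modes after Grimme, 1 atm) above the separated molecules at ωB97M-V/def2-TZVP//B3LYP-D3(BJ)/def2-SVP in the gas phase that comes to 33.9 kcal/mol. Now we switch the standard state, and the entry is a barrier in free energy (harmonic, 1 M) above the separated molecules at ωB97M-V/def2-TZVP//B3LYP-D3(BJ)/def2-SVP in the gas phase that comes to 31.7 kcal/mol. Beside it goes a barrier in free energy (low modes after Grimme, 1 M) above the separated molecules at ωB97M-V/def2-TZVP//B3LYP-D3(BJ)/def2-SVP in the gas phase that comes to 32.0 kcal/mol.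

Now we move the zero. The two partners also form a complex, the minimum at the reactant end of the path. From there the calculation has a barrier in electronic energy above the complex of the two partners at ωB97M-V/def2-TZVP//B3LYP-D3(BJ)/def2-SVP in the gas phase that comes to 26.5 kcal/mol. Its free-energy counterpart comes in as a barrier in free energy (low modes after Grimme, 1 M) above the complex of the two partners at ωB97M-V/def2-TZVP//B3LYP-D3(BJ)/def2-SVP in the gas phase that comes to 28.4 kcal/mol.

How far apart do the two zeros lie? Counted from the complex of the two partners the barrier in electronic energy at B3LYP-D3(BJ)/def2-SVP in the gas phase is 10.4 kcal/mol higher than counted from the separated molecules. Keep basis-set superposition in mind: with a double-zeta basis, partners that sit close use each other's basis functions, so the complex and the saddle point both come out a few kcal/mol too low relative to the separated molecules.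

Where does the step lead? The step ends with a reaction energy in electronic energy between the minima at the two ends of the path at ωB97M-V/def2-TZVP//B3LYP-D3(BJ)/def2-SVP in the gas phase that comes to -24.0 kcal/mol. We also note a reaction energy in electronic energy between the minima at the two ends of the path at B3LYP-D3(BJ)/def2-SVP in the gas phase that comes to -10.0 kcal/mol.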